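How far does the barrier of the step `Br/[CH:8]=[CH:2]/[CH:9]=[CH2:5].CCC(=O)[C:6](C)=[CH2:4]>>CCC(=O)[C@:6]1(C)[C@H:8](Br)[CH:2]=[CH:9][CH2:5][CH2:4]1` differ from one level of theory to another?

Two bonds have to be made, C5-C4 and C8-C6, and no bond breaks. C5-C9, C2-C8 and C4-C6 each drop to a single bond, and C9-C2 rises to a double bond. C8 carries the bromine, and C6 carries the methyl and propanoyl groups. The product holds a six-membered ring of C4, C5, C9, C2, C8 and C6. As drawn, from left to right, this step is a Diels-Alder reaction.

The saddle point and the minima on both sides were optimised at B3LYP-D3(BJ)/def2-SVP in the gas phase, and every other level is a single point on those structures. At the saddle point the reacting atoms form a ring of six atoms, and its shape is endo, with the propanoyl carbonyl group s-cis to the C4-C6 double bond. How high is the barrier at the level of the optimised structures, and what reaction energy belongs to the step there? What do the other levels give for these two quantities, and how large is each shift?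

Unless the sentence names something else, read every energy as electronic energy at B3LYP-D3(BJ)/def2-SVP in the gas phase and every barrier as measured from the separated molecules. The calculation assigns the step a barrier of 8.8 kcal/mol above the separated molecules, in electronic energy at B3LYP-D3(BJ)/def2-SVP in the gas phase. For the two sides it yields a reaction energy of -44.3 kcal/mol between the separate, relaxed molecules of the two sides, in electronic energy at B3LYP-D3(BJ)/def2-SVP in the gas phase.

Now the single points, one level at a time, beginning with M06-2X/6-31G(d). On the same structures the step has a barrier of 13.1 kcal/mol above the separated molecules, in electronic energy at M06-2X/6-31G(d)//B3LYP-D3(BJ)/def2-SVP in the gas phase. With B3LYP-D3(BJ)/def2-SVP as the reference, M06-2X/6-31G(d)//B3LYP-D3(BJ)/def2-SVP gives a barrier, counted from the separated molecules, that is 4.3 kcal/mol higher, in electronic energy in the gas phase. The two sides are separated by a reaction energy of -49.4 kcal/mol between the separate, relaxed molecules of the two sides, in electronic energy at M06-2X/6-31G(d)//B3LYP-D3(BJ)/def2-SVP in the gas phase.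

The remaining two levels share one basis set. The first of them is ωB97X-D/def2-TZVP. Its single points yield a barrier of 17.5 kcal/mol above the separated molecules, in electronic energy at ωB97X-D/def2-TZVP//B3LYP-D3(BJ)/def2-SVP in the gas phase. With B3LYP-D3(BJ)/def2-SVP as the reference, ωB97X-D/def2-TZVP//B3LYP-D3(BJ)/def2-SVP gives a barrier, counted from the separated molecules, that is 8.7 kcal/mol higher, in electronic energy in the gas phase. For the two sides there is a reaction energy of -43.4 kcal/mol between the separate, relaxed molecules of the two sides, in electronic energy at ωB97X-D/def2-TZVP//B3LYP-D3(BJ)/def2-SVP in the gas phase.

The other level of the pair gives the step a barrier of 17.1 kcal/mol above the separated molecules, in electronic energy at ωB97M-V/def2-TZVP//B3LYP-D3(BJ)/def2-SVP in the gas phase. With B3LYP-D3(BJ)/def2-SVP as the reference, ωB97M-V/def2-TZVP//B3LYP-D3(BJ)/def2-SVP gives a barrier, counted from the separated molecules, that is 8.3 kcal/mol higher, in electronic energy in the gas phase. The two sides, finally, are separated by a reaction energy of -45.5 kcal/mol between the separate, relaxed molecules of the two sides, in electronic energy at ωB97M-V/def2-TZVP//B3LYP-D3(BJ)/def2-SVP in the gas phase.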